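Notes to self on the sulfur addition to the alkyne. What stays the same in both reactions: the alkyne `CC#CC`, with a methyl on each of its two triple-bonded carbons, and a sulfur partner that carries an oxygen with a hydrogen on it. The bond changes stay the same as well. Here is the silyl case as drawn: `C[C:7]#[C:6]C.C[Si](C)(C)C[S:1][OH:8]>>C[Si](C)(C)C[S@:1](/[C:6](C)=[CH:7]/C)=[O:8]`. And here is the methyl case: `C[C:7]#[C:6]C.C[S:1][OH:8]>>C/[CH:7]=[C:6](\C)[S@@:1](C)=[O:8]`.

Reading the labels: S1 bonds to C6, and H8 leaves O8 for C7. Two bonds form, C6-S1 and C7-H8, and one breaks, O8-H8. O8 stays on S1, drawn double in the product, and the link between C6 and C7 is drawn as a double bond there too. All of this happens in the one step drawn.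

What varies is the group on S1: (trimethylsilyl)methyl in `C[Si](C)(C)C[S:1][OH:8]`, methyl in `C[S:1][OH:8]`. S1 gains a bond in this reaction. The change therefore sits directly on a reacting atom, and the silicon stands further out along that group.

Open questions for me: what does this swap at S1 do to the barrier? At each transition state, how far has each of the three bonds come? Where does each step end?

Barrier, then. What follows is electronic energy at ωB97M-V/def2-TZVP on geometries from B3LYP-D3(BJ)/def2-SVP in the gas phase wherever nothing else is named, with each barrier counted from the separated molecules. From the (trimethylsilyl)methyl member to the methyl member the barrier in electronic energy above the separated molecules at ωB97M-V/def2-TZVP//B3LYP-D3(BJ)/def2-SVP in the gas phase goes up by 1.3 kcal/mol, from 15.7 kcal/mol to 17.0 kcal/mol.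

Now the two transition states, side by side. Bond orders are Wiberg bond orders in the IAO basis, at B3LYP-D3(BJ)/def2-SVP. Start at the atom carrying the group: how far has C6-S1 come in each member? Then the two bonds at the moving hydrogen, C7-H8 and O8-H8, and then how evenly all three change. The two members are about the same in the mean share of their change in bond order that the three forming and breaking bonds have made, the share of its change in bond order that C7-H8 has made, the share of its change in bond order that C6-S1 has made, the share of its change in bond order that O8-H8 has made and the synchronicity, all at the transition state.

Inside each member, look at H8 on its way across from O8 to C7. For the silyl partner, O8-H8 and C7-H8 are about equally far along at the transition state of the (trimethylsilyl)methyl member. For the plain partner, O8-H8 and C7-H8 are about equally far along at the transition state of the methyl member. Where does the saddle point sit along the path? The transition state is central in both members.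

Next, the ends of the two paths, `C/C=C(\C)[S@](=O)C[Si](C)(C)C` and `C/C=C(\C)[S@@](C)=O`. Comparing these products with their starting molecules, the reaction energy in electronic energy between the separate, relaxed molecules of the two sides at ωB97M-V/def2-TZVP//B3LYP-D3(BJ)/def2-SVP in the gas phase for the methyl member, -27.6 kcal/mol, is higher than that for the (trimethylsilyl)methyl member, -28.9 kcal/mol.

Worth noting for later, the barrier comparison again, this time from the calculations that supplied the geometries: the barrier in electronic energy above the separated molecules at B3LYP-D3(BJ)/def2-SVP in the gas phase for the (trimethylsilyl)methyl member, 9.3 kcal/mol, is lower than that for the methyl member, 11.2 kcal/mol.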